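`C[Se@:7](=[O:8])[C@:4]1(C2CCCC2)CC[CH2:6]1`

Start with the left-hand molecule: a cyclobutane whose ring carbon C4 carries both a cyclopentyl group and a selenium atom, Se7, and bears no hydrogen. On Se7 sit a methyl group and an oxygen, O8, drawn with a double bond. Next to C4 in the ring stands C6, a methylene carbon, and H6 is one of its two hydrogens. The reaction as drawn is `C[Se@:7](=[O:8])[C@:4]1(C2CCCC2)CC[CH2:6]1>>C[Se:7][OH:8].C1CCC([C:4]2=[CH:6]CC2)C1`. As drawn, from left to right, this step is a selenoxide syn elimination. The left side is one molecule, `C[Se@](=O)C1(C2CCCC2)CCC1`. The right side is two molecules: `C[Se:7][OH:8]`, the small selenium compound, and `[CH:6]1=[C:4](C2CCCC2)CC1`, a cyclobutene with a cyclopentyl group on one carbon of its double bond. The new bond on the product side is H6-O8, which puts the former ring hydrogen on the oxygen. H6-C6 breaks, and in the same step C4-Se7 breaks, which takes selenium off the ring. C6-C4 rises to a double bond, and these two labelled carbons are the alkene carbons of the product ring. C6 ends with one hydrogen, and C4 with the cyclopentyl group. The selenium-oxygen link is drawn double on the left and single on the right. The labelled drawing has stereo marks on Se7 and C4, though only Se7 is a stereocentre, and the products carry neither mark.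

In this class one molecule becomes two; everything here is at B3LYP-D3(BJ)/def2-SVP in the gas phase, the geometries and harmonic frequencies too; both reaction energies are differences between the separate, relaxed molecules of the two sides, product side less reactant side. This step has an electronic reaction energy of 7.4 kcal/mol; with zero-point energy it stands at 4.8 kcal/mol: a correction of -2.6 kcal/mol. The correction is a change in zero-point energy, the energy that every vibration keeps even at absolute zero: two molecules made from one have fewer vibrations together than the one had. Across all classes, over 8,144 computed steps in which one molecule becomes two (none larger than 24 non-hydrogen atoms), the corrections have their median at -3.8 kcal/mol; -5.0 kcal/mol to -2.4 kcal/mol holds four in five; a step of an unknown class can go by this: take 3.8 kcal/mol off its electronic reaction energy, give or take 1.4 kcal/mol. Set apart as this class, 106 counted steps show a median correction of -2.3 kcal/mol, with -2.7 kcal/mol to -1.9 kcal/mol for four in five; this step lies inside that range. The finer rule puts the reaction energy with zero-point energy of a further step of the class at its electronic reaction energy less 2.3 kcal/mol, margin 0.4 kcal/mol, that range's farthest reach from its median; both margins are on the correction between the two kinds of energy, neither on the level's own error. On this step, by the count of molecules alone, 7.4 kcal/mol less 3.8 kcal/mol gives 3.6 kcal/mol, 1.2 kcal/mol from the computed 4.8 kcal/mol: inside the count's margin of 1.4 kcal/mol. The class's rule, worked likewise: 7.4 kcal/mol less 2.3 kcal/mol gives 5.1 kcal/mol, 0.3 kcal/mol from the computed 4.8 kcal/mol, inside the class's margin of 0.4 kcal/mol; of the two the class's rule lands nearer.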